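At the reactant end of the path two separate molecules stand side by side. The first, `C/[N+:5]([CH2-:9])=[CH:7]\C#N`, carries a formal positive charge on N5 and a formal negative charge on the methylene carbon C9; N5 also bears a methyl group and is drawn with a double bond to C7, which holds a hydrogen and a cyano group. The second, `C[C:2]#[C:6]C#N`, is an alkyne whose triple bond joins C2, the carbon with the methyl group, to C6, the carbon with the cyano group. The product `C[N:5]1[CH2:9][C:6](C#N)=[C:2](C)[C@@H:7]1C#N` is a five-membered ring made of N5, C9, C6, C2 and C7. Reading the drawn structures against each other, C7-C2 forms and C9-C6 forms, and these two new bonds close the ring. C2-C6, a triple bond in the alkyne, is drawn as a double bond in the ring, and N5-C7 drops from a double bond to a single bond. C7 has become a stereocentre, and both cyano groups and both methyl groups are carried through unchanged.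

The drawings leave several things open. Do the two new bonds change jointly or one after the other? Where on the path does the transition state lie? How high is the barrier, and how does it come out at a second level of theory?

A convention is needed for what is counted: by bond order is meant the Wiberg bond order in the IAO basis, by charge the IAO charge. For the energies, what follows is electronic energy at B3LYP-D3(BJ)/def2-SVP in the gas phase wherever nothing else is named, with each barrier counted from the complex of the two partners.

The place to look at the start of the stretch is the pair of gaps between the ends of the first molecule and the two alkyne carbons. In the calculation, at 3% of the stretch of the path in which the bonds change the electronic energy at B3LYP-D3(BJ)/def2-SVP in the gas phase is 3.8 kcal/mol above the complex of the two partners, with C7-C2 at 2.76 Å (bond order 0.07), C9-C6 at 2.83 Å (0.05).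

The next thing to look for is the top of the profile and the state of the same two contacts there. The computed path shows that the transition state lies at 35% of the stretch of the path in which the bonds change. Its height comes out as a barrier of 7.3 kcal/mol in electronic energy above the complex of the two partners at B3LYP-D3(BJ)/def2-SVP in the gas phase. A single-point energy on the same geometries yields a barrier of 7.4 kcal/mol in electronic energy above the complex of the two partners at ωB97M-V/def2-TZVP//B3LYP-D3(BJ)/def2-SVP in the gas phase.

Beyond the top, attention goes to the product end, where the two contacts are to be read as ring bonds and the energy is to be set against the starting complex. Here at 98% of the stretch of the path in which the bonds change the electronic energy at B3LYP-D3(BJ)/def2-SVP in the gas phase is 42.0 kcal/mol below the complex of the two partners, with C7-C2 at 1.64 Å (bond order 0.90), C9-C6 at 1.61 Å (0.92).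

There remains the question of sequence for the two ring-closing bonds, which the drawn structures alone leave open. According to the bond orders followed from one end to the other, along the path C7-C2 and C9-C6 change together.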